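A: Start with what is drawn. The starting structure, `[CH:4]1=[CH:1][C@H:8](c2ccccn2)[N:6]=[N:9][CH2:2]1`, is a six-membered ring. C8 carries one hydrogen and a pyridine ring, attached through the carbon next to the pyridine nitrogen. C8 is bonded to N6 on one side and to C1 on the other. C2 is a plain methylene bonded to N9. N9 and N6 share a double bond, and so do C1 and C4.

B: Which bonds have to change?

A: C8-N6 and C2-N9 break, and N9 and N6 leave as dinitrogen. C8-C1 rises to a double bond, C4-C2 rises to a double bond, N6-N9 rises to a triple bond, and C1-C4 drops to a single bond. What remains is a diene with the pyridine ring on C8.

B: Then where is the fork, if both paths break the same bonds?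

A: The paths go by the alkene they leave. The E-alkene path runs `c1ccc([C@H:8]2[CH:1]=[CH:4][CH2:2][N:9]=[N:6]2)nc1>>c1ccc(/[CH:8]=[CH:1]/[CH:4]=[CH2:2])nc1.[N:6]#[N:9]`, and the Z-alkene path runs `c1ccc([C@@H:8]2[CH:1]=[CH:4][CH2:2][N:9]=[N:6]2)nc1>>c1ccc(/[CH:8]=[CH:1]\[CH:4]=[CH2:2])nc1.[N:6]#[N:9]`. Across C8-C1, the pyridine ring and C4 end up trans on the first path and cis on the second. The starting structures drawn for the two paths are mirror images, but either enantiomer can take either path.

B: What would one expect from the structures alone?

A: The forecaster pictured one ring opening run through two arrangements of the transition state. An outward pyridine ring should give the E-alkene, and an inward one should give the Z-alkene. Tucked inward, the pyridine ring would have to pass close to the hydrogens on C2. Its overlap with the forming C8-C1 double bond should suffer there. Outward, it should stay roughly coplanar with the developing diene, and its conjugation should help the forming double bond. The forecaster reasoned that the departing dinitrogen would not discriminate. The forecaster expected that the E-alkene path would have the lower barrier, and it also guessed a size for the gap.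

B: The convention first: energies are given in electronic energy at ωB97M-V/def2-TZVP//B3LYP-D3(BJ)/def2-SVP in the gas phase, unless something else is named, and a barrier is counted from the reactant at its lowest located minimum. The blind forecast that the E-alkene path would have the lower barrier holds: the barrier in electronic energy above the reactant at its lowest located minimum at ωB97M-V/def2-TZVP//B3LYP-D3(BJ)/def2-SVP in the gas phase on the Z-alkene path, 15.9 kcal/mol, is higher than that on the E-alkene path, 10.5 kcal/mol. As for the size of the gap, the blind forecast of 2.5 kcal/mol for the gap by which the E-alkene path would lie below the other, both barriers taken in electronic energy above the reactant at its lowest located minimum at ωB97M-V/def2-TZVP//B3LYP-D3(BJ)/def2-SVP in the gas phase, came out 2.9 kcal/mol too small.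

A: On the fork itself, the E-alkene path is favoured over the Z-alkene path, of the paths computed. In numbers, the barrier in electronic energy above the reactant at its lowest located minimum at ωB97M-V/def2-TZVP//B3LYP-D3(BJ)/def2-SVP in the gas phase of the Z-alkene path lies 5.4 kcal/mol above that of the E-alkene path.

B: And at the level used for the geometries?

A: There the pair reads differently in its figures: the barrier in electronic energy above the reactant at its lowest located minimum at B3LYP-D3(BJ)/def2-SVP in the gas phase on the Z-alkene path, 9.3 kcal/mol, is higher than that on the E-alkene path, 6.4 kcal/mol.

B: What about the two ends of the reaction?

A: Next to the barriers stand the reaction energies: the reaction energy in electronic energy between the separate, relaxed molecules of the two sides at ωB97M-V/def2-TZVP//B3LYP-D3(BJ)/def2-SVP in the gas phase on the E-alkene path, -40.1 kcal/mol, is lower than that on the Z-alkene path, -37.5 kcal/mol.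

B: Now the transition states. What do the two breaking bonds look like there?

A: The E-alkene saddle point shows C8-N6 at 1.91 Å and C2-N9 at 1.68 Å at the E-alkene transition state, and the Z-alkene saddle point has C8-N6 at 2.00 Å and C2-N9 at 1.67 Å at the Z-alkene transition state. The two paths are about the same in the C2-N9 distance and the share of its change in bond order that C2-N9 has made, all at the transition state.

B: And C8-N6?

A: C8-N6 at the E-alkene transition state, 1.91 Å, is shorter than that bond at the Z-alkene transition state, 2.00 Å. Bond changes are counted on one scale: bond orders are Wiberg bond orders in the IAO basis, at B3LYP-D3(BJ)/def2-SVP. On that scale, C8-N6 has made 43% of its change in bond order at the E-alkene transition state, and C8-N6 has made 48% of its change in bond order at the Z-alkene transition state.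

B: Where do the saddle points sit on their paths?

A: The transition state is early in both paths.

B: Does the C8-N6 distance at the transition state go along with the barrier in this pair?

A: In this pair the lower barrier in electronic energy above the reactant at its lowest located minimum at ωB97M-V/def2-TZVP//B3LYP-D3(BJ)/def2-SVP in the gas phase goes with the shorter C8-N6 distance at the transition state.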